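`CO[C:5](C)=[C:4]=O.C1COC([CH:8]=[O:2])O1`

C5 of the ketene `CO[C:5](C)=[C:4]=O` carries a methoxy group and a methyl group, and it is double-bonded to C4, which has its own terminal oxygen. The partner is the aldehyde `[O:2]=[CH:8]C1OCCO1`. Its carbon C8 is double-bonded to O2 and bears one hydrogen and a ring substituent. That substituent is a five-membered ring with two oxygens, a dioxolane, joined through the carbon between them. The product is `CO[C@:5]1(C)[C:4](=O)[O:2][C@H:8]1C1OCCO1`, which has a four-membered lactone ring. Two bonds form, C5-C8 and C4-O2. C5-C4 drops to a single bond, and so does C8-O2. C5 keeps its methoxy and methyl groups, and C8 keeps the dioxolane.

What should happen, going by the structures alone? The forecaster reasoned that C4 would be the electrophilic site and that O2 would reach toward it first. The forecaster reasoned that the methoxy and methyl groups on C5 would release electrons and make C5 a willing nucleophile toward C8 once O2 had committed. A partial zwitterion should develop, with enolate-like charge on C5 and oxocarbenium-like character on C8. Only then should C5 swing in and close the ring at C8. The forecaster concluded that C4-O2 would change before C5-C8. It pictured a path that would run in two stages through a single saddle point, with oxygen attack in the first and carbon-carbon closure in the second. The forecaster reasoned that the methoxy group would lower the electrophilicity of C4 and that nothing in the medium or from a catalyst would stabilise the polar region. The forecaster inferred a figure for the barrier from these points. The forecaster judged that the transition state would be central, since the charge separation would still be unrelieved there.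

Now the path itself, from the reactant end. How I count from here on: barriers are counted from the complex of the two partners; unless something else is named they are given in electronic energy, in the gas phase, at B3LYP-D3(BJ)/def2-SVP. For the bonds, the bond orders are of Wiberg's kind, in the IAO basis.

Next question: what does the top of the climb cost? The calculation finds a barrier of 17.1 kcal/mol in electronic energy above the complex of the two partners at B3LYP-D3(BJ)/def2-SVP in the gas phase. Right beside it stands a barrier of 19.9 kcal/mol in electronic energy above the complex of the two partners at ωB97M-V/def2-TZVP//B3LYP-D3(BJ)/def2-SVP in the gas phase. The blind forecast of 28.0 kcal/mol for the barrier in electronic energy above the complex of the two partners at B3LYP-D3(BJ)/def2-SVP in the gas phase lies 10.9 kcal/mol over the calculated value.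

Where on the path does the saddle point sit? The transition state comes at 23% of the stretch of the path in which the bonds change. As for position, the blind forecast that the transition state would be central does not hold: judged by how far the bond changes have come, the transition state is early.

Keep watching the two new bonds on the way to the lactone ring, and the energy with them. The next stop has at 51% of the stretch of the path in which the bonds change the electronic energy at B3LYP-D3(BJ)/def2-SVP in the gas phase is 1.4 kcal/mol above the complex of the two partners, with C5-C8 at 2.09 Å (bond order 0.58), C4-O2 at 1.45 Å (0.85).

Then on to the product end, with the same two distances to check: at 99% of that stretch the energy is -27.0 kcal/mol, with C5-C8 at 1.62 Å (bond order 0.88), C4-O2 at 1.38 Å (0.99).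

Do the two bonds change together or one after the other? Each has its midpoint on the stretch: C4-O2 reaches half of its change at 34% of the stretch of the path in which the bonds change, and C5-C8 reaches half of its change at 41% of that stretch. The blind forecast that C4-O2 would change before C5-C8 along the path has the numbers leaning in its favour: they put C4-O2 ahead, though not by enough on every measure for a firm call.

Last item for these notes, the shape of the whole path: the forecast that the path would run in two stages does not hold: the path runs in one stage.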